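You have one molecule here, with a methyl group on each end of a carbon-carbon double bond and a methylamino group one carbon along from that double bond: `CC(/[C:1](C)=[CH:5]\C)[NH:8]C>>C[C@@H]1[C-:1](C)[C@H:5](C)[N@H+:8]1C`. A carbon-nitrogen bond forms and a carbon-carbon double bond becomes a single bond: this step and the other members of its class, steps that start from one molecule, taken from a public data set and computed anew, share this pattern of bonds. Membership goes by the changing bonds and by which of them share an atom, not by what else the molecule bears; the largest member has 10 non-hydrogen atoms.

Which atoms react? C1 and C5 are the two ends of the double bond, and N8 is the amine nitrogen. C5 bears a methyl group and one hydrogen. C1 bears a methyl group and the carbon that links it to N8; that linking carbon has a methyl group and a hydrogen of its own. N8 bears a methyl group and one hydrogen. Count along the chain from C5 to N8 and you pass C1 and the linking carbon. What has to change? C5-N8 forms, and C5-C1 drops to a single bond. What is new in the product? It holds a four-membered ring of three carbons and one nitrogen. C5 now bears N8. N8 carries a formal positive charge. C1 has three bonds, all to carbon, and carries a formal negative charge.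

The two barriers are taken from the minimum at the reactant end of the path; one level serves throughout, B3LYP-D3(BJ)/def2-SVP in the gas phase, for geometries and harmonic frequencies too; in this class one molecule passes through the saddle point. No vibration is ever at rest; what all of them keep at absolute zero is the zero-point energy, and its change enters the barrier. -2.0 kcal/mol: that is the correction of this step, whose barrier is 75.8 kcal/mol in electronic energy and 73.8 kcal/mol with zero-point energy. Among 77 steps of this class the correction runs from -2.7 kcal/mol to -1.3 kcal/mol in four cases of five, with -2.0 kcal/mol as its median; the step told here lies inside that range. For a further step of the class: its electronic barrier less 2.0 kcal/mol, margin 0.7 kcal/mol: enough in at least four of five counted steps. 75.8 kcal/mol less 2.0 kcal/mol leaves 73.8 kcal/mol; computed: 73.8 kcal/mol; the gap, 0.0 kcal/mol, lies inside the margin.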